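`Cl[C:1]1=[CH:4][CH:9]=[CH:7]C1.CC/[CH:3]=[CH:5]/C=O`

Six atoms make up the ring in which the bonds change: C1, C4, C9 and C7 of the diene `Cl[C:1]1=[CH:4][CH:9]=[CH:7]C1`, with C3 and C5 of the aldehyde `CC/[CH:3]=[CH:5]/C=O`. The diene is a five-membered ring: chlorine stands on C1, and a methylene carbon links C1 and C7. In the aldehyde, an ethyl group stands on C3 and the formyl group on C5. In all four paths, C4-C9 rises to a double bond, and each of C1-C4, C9-C7 and C3-C5 drops to a single bond. Two new bonds form in each path, and the fork lies in which ends meet. In the meta paths, C1-C3 forms and C7-C5 forms, joining the chlorine-bearing carbon to the ethyl-bearing carbon. In the ortho paths, C1-C5 forms and C7-C3 forms, joining the chlorine-bearing carbon to the formyl-bearing carbon. Each pairing has an exo and an endo path, and in all four transition states the formyl group is s-cis to the reacting C3-C5 double bond. The products share a norbornene skeleton with chlorine on the bridgehead C1: exo meta gives `CC[C@@H]1[C@@H](C=O)[C@@H]2C=C[C@@]1(Cl)C2`, endo meta gives `CC[C@@H]1[C@@H](C=O)[C@H]2C=C[C@]1(Cl)C2`, exo ortho gives `CC[C@@H]1[C@@H](C=O)[C@]2(Cl)C=C[C@H]1C2` and endo ortho gives `CC[C@@H]1[C@H]2C=C[C@](Cl)(C2)[C@H]1C=O`.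

Three questions stand open. How long are the new bonds at each transition state? How high is each barrier? Can one of the four paths be named ahead of the others?

The progress of the new bonds needs a yardstick: by bond order is meant the Wiberg bond order in the IAO basis, at B3LYP-D3(BJ)/def2-SVP. In the meta pairing, the optimised structures show C1-C3 at 2.11 Å and C7-C5 at 2.36 Å at the transition state of the exo meta path; on average the two forming bonds stand at 38% of their change in bond order. The endo counterpart has C1-C3 at 2.13 Å and C7-C5 at 2.35 Å at the transition state of the endo meta path; on average the two forming bonds stand at 38% of their change in bond order. The ortho pairing puts the lengths on other atoms, C1-C5 and C7-C3. Its exo structure has C1-C5 at 2.48 Å and C7-C3 at 2.04 Å at the transition state of the exo ortho path; on average the two forming bonds stand at 38% of their change in bond order. Its endo counterpart has C1-C5 at 2.54 Å and C7-C3 at 2.01 Å at the transition state of the endo ortho path; on average the two forming bonds stand at 36% of their change in bond order.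

Next come the heights of these four structures. Energies are given in electronic energy at ωB97M-V/def2-TZVP//B3LYP-D3(BJ)/def2-SVP in the gas phase, unless something else is named, and a barrier is counted from the separated molecules. For the meta pairing, the calculation comes to a barrier of 14.7 kcal/mol in electronic energy above the separated molecules at ωB97M-V/def2-TZVP//B3LYP-D3(BJ)/def2-SVP in the gas phase on the exo meta path. Its endo counterpart has a barrier of 16.5 kcal/mol in electronic energy above the separated molecules at ωB97M-V/def2-TZVP//B3LYP-D3(BJ)/def2-SVP in the gas phase on the endo meta path. The ortho pairing shows a barrier of 15.7 kcal/mol in electronic energy above the separated molecules at ωB97M-V/def2-TZVP//B3LYP-D3(BJ)/def2-SVP in the gas phase on the exo ortho path. Beside it stands a barrier of 15.0 kcal/mol in electronic energy above the separated molecules at ωB97M-V/def2-TZVP//B3LYP-D3(BJ)/def2-SVP in the gas phase on the endo ortho path.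

Across the fork, the barrier in electronic energy above the separated molecules at ωB97M-V/def2-TZVP//B3LYP-D3(BJ)/def2-SVP in the gas phase of the exo meta path and that of the endo ortho path lie 0.3 kcal/mol apart, which counts as about the same. The exo meta path and the endo ortho path lie too close to name a winner. Within the meta pairing, from the exo meta path to the endo meta path the barrier in electronic energy above the separated molecules at ωB97M-V/def2-TZVP//B3LYP-D3(BJ)/def2-SVP in the gas phase goes up by 1.8 kcal/mol, from 14.7 kcal/mol to 16.5 kcal/mol. The four barriers span a range of 1.8 kcal/mol between the lowest and the highest value of the barrier in electronic energy above the separated molecules at ωB97M-V/def2-TZVP//B3LYP-D3(BJ)/def2-SVP in the gas phase in the series.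

What then sets the four transition states apart in their geometry? How evenly do the two new bonds of each path advance? In rising order of the synchronicity at the transition state: the endo ortho path, 0.61; the exo ortho path, 0.69; the endo meta path, 0.82, and the exo meta path, 0.82, about the same. As for the place of these structures along the path, the transition state is early in all four paths. In the ortho pairing, which new bond has come further? At the transition state of the endo ortho path, C7-C3 is further along than C1-C5, and C1-C5 at the transition state of the endo ortho path, 2.54 Å, is longer than C7-C3, 2.01 Å. On the exo side, at the transition state of the exo ortho path, C1-C5 is less advanced than C7-C3, and C1-C5 at the transition state of the exo ortho path, 2.48 Å, is longer than C7-C3, 2.04 Å. Turning to the meta pairing, C7-C5 at the transition state of the exo meta path, 2.36 Å, is longer than C1-C3, 2.11 Å, and C1-C3 at the transition state of the endo meta path, 2.13 Å, is shorter than C7-C5, 2.35 Å.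

The four products remain. How much energy separates each of them from its starting molecules? In rising order of the reaction energy in electronic energy between the separate, relaxed molecules of the two sides at ωB97M-V/def2-TZVP//B3LYP-D3(BJ)/def2-SVP in the gas phase: the exo meta path, -29.1 kcal/mol; the endo ortho path, -28.0 kcal/mol, and the exo ortho path, -28.0 kcal/mol, and the endo meta path, -27.8 kcal/mol, about the same.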